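From `CC[C:2](C)=[C:5]=O.C1C[CH:9]=[CH:3]1>>CC[C@:2]1(C)[C:5](=O)[C@@H:3]2CC[C@H:9]12`, the bonds to make are C2-C9 and C5-C3. No bond breaks as drawn; C2-C5 and C3-C9 each drop to a single bond. As drawn, from left to right, this step is a [2+2] cycloaddition of a ketene with an alkene to a cyclobutanone.

The left-hand molecule is the ketene, ethyl methyl ketene. C2 is its terminal carbon: it carries an ethyl group and a methyl group, has no hydrogen, and is double-bonded to C5. C5 is the central carbon of the ketene, with one double bond to C2, another to the oxygen, and no substituent of its own. The right-hand molecule, the alkene, is cyclobutene: a four-membered carbon ring with C3-C9 as its one double bond. C3 and C9 each carry one hydrogen and one ring methylene group. The two methylene groups are bonded to each other and stay outside the bond changes. By connectivity, C3 and C9 are alike in the drawn alkene, and only the labels tell them apart. The labels pair the ethyl- and methyl-bearing C2 with C9, and the central C5 with C3.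

New in the product is a four-membered ring made of C2, C5, C3 and C9, which shares the C3-C9 bond with the old ring, giving two fused four-membered rings. C5 is now the ketone carbon of that new ring, still double-bonded to its oxygen. C2 now has four carbon neighbours, while C3 and C9 each keep their hydrogen. C2, C3 and C9 are all drawn as stereocentres.

The geometries come from B3LYP-D3(BJ)/def2-SVP; the barriers, electronic energies in the gas phase, count from the separated molecules. 19.5 kcal/mol at M06-2X/def2-TZVP, 19.8 kcal/mol at ωB97M-V/def2-TZVP: this step's barrier moves by +0.3 kcal/mol between the two. The class's own record, 86 steps computed alike: a median move of +0.1 kcal/mol, eight of ten from -0.5 kcal/mol to +0.5 kcal/mol: this step lies inside that span. The class's median move, +0.1 kcal/mol, is small: what counts on a next step of this class computed alike is the allowance: the barrier at M06-2X/def2-TZVP with the median added came within 0.6 kcal/mol of the barrier at ωB97M-V/def2-TZVP in eight of ten or more of these steps. This step's own sum, 19.6 kcal/mol, misses its barrier at ωB97M-V/def2-TZVP by 0.2 kcal/mol: within the allowance.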